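`[CH2:8]=[N+:9]=[N-:5].Cc1ccc(C[C:2]#[CH:1])cc1`

The ring in which the bonds change has five atoms, C8, N9, N5, C1 and C2, and the reaction as drawn shows where each of them comes from: `[CH2:8]=[N+:9]=[N-:5].Cc1ccc(C[C:2]#[CH:1])cc1>>Cc1ccc(C[C:2]2=[CH:1][N:5]=[N:9][CH2:8]2)cc1`.

As drawn, from left to right, this step is a 1,3-dipolar cycloaddition of a diazo compound to an alkyne.

Which atom belongs to which partner? C8, N9 and N5 form the chain of the diazo compound, with C8 as its methylene end and N5 as its terminal nitrogen. C1 and C2 are the two alkyne carbons: C1 bears a hydrogen, and C2 bears the methylene group that leads to the methyl-substituted benzene ring.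

Which bonds must change? Two bonds form, C8-C2 and N5-C1, and they close the ring. C8-N9 drops to a single bond. C2-C1 is triple in the alkyne and double in the product. The formal charges on N9 and N5 are gone from the product as drawn.

How high is the barrier on the way to this ring? Before any figure can answer that, its terms need fixing. Energies are given in electronic energy at ωB97M-V/def2-TZVP//B3LYP-D3(BJ)/def2-SVP in the gas phase, unless something else is named, and a barrier is counted from the complex of the two partners. For the saddle point of this step, the calculation gives a barrier above the complex of the two partners, in electronic energy at ωB97M-V/def2-TZVP//B3LYP-D3(BJ)/def2-SVP in the gas phase that comes to 21.2 kcal/mol.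

Is that the one figure for this saddle point, or does it move when the structures stay and the level changes? One set of structures, the saddle point and the minima on both sides as optimised at B3LYP-D3(BJ)/def2-SVP, gives a barrier in electronic energy above the complex of the two partners in the gas phase of 18.8 kcal/mol at B3LYP-D3(BJ)/def2-SVP, 22.4 kcal/mol at M06-2X/def2-TZVP, 17.6 kcal/mol at PBE0-D3(BJ)/def2-SVP, 21.8 kcal/mol at ωB97X-D/6-311+G(d,p) and 21.2 kcal/mol at ωB97M-V/def2-TZVP.

How does each level compare with the one that produced the geometries? Three of them can now be set against it. With B3LYP-D3(BJ)/def2-SVP as the reference, M06-2X/def2-TZVP//B3LYP-D3(BJ)/def2-SVP gives a barrier, counted from the complex of the two partners, that is 3.6 kcal/mol higher, in electronic energy in the gas phase. In the second comparison, with B3LYP-D3(BJ)/def2-SVP as the reference, PBE0-D3(BJ)/def2-SVP//B3LYP-D3(BJ)/def2-SVP gives a barrier, counted from the complex of the two partners, that is 1.2 kcal/mol lower, in electronic energy in the gas phase. And in the third, with B3LYP-D3(BJ)/def2-SVP as the reference, ωB97X-D/6-311+G(d,p)//B3LYP-D3(BJ)/def2-SVP gives a barrier, counted from the complex of the two partners, that is 3.0 kcal/mol higher, in electronic energy in the gas phase.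

Where does the step lead? It ends in the five-membered ring of `Cc1ccc(C[C:2]2=[CH:1][N:5]=[N:9][CH2:8]2)cc1`, with the benzylic substituent still on C2.

The optimised structures give a -49.7 kcal/mol reaction energy between the minima at the two ends of the path, in electronic energy at B3LYP-D3(BJ)/def2-SVP in the gas phase.

The same structures yield a -52.5 kcal/mol reaction energy between the minima at the two ends of the path, in electronic energy at ωB97M-V/def2-TZVP//B3LYP-D3(BJ)/def2-SVP in the gas phase.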